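`C[C-:3]=[N+:8]=[C:2](O)[CH2:7][CH3:4]>>C[C:3](=[N:8][C:2](O)=[CH2:7])[CH3:4]`

Of the anionic carbon, the cationic nitrogen, the hydroxyl-bearing carbon and the two carbons of the ethyl group, whose charge becomes more negative than any other on the way to the transition state?

As drawn, a methyl-bearing carbanion is doubly bonded to a cationic nitrogen, itself doubly bonded to a carbon that holds a hydroxyl group and an ethyl group. The terminal methyl of the ethyl group migrates: C4-C3 forms and C4-C7 breaks.

In e, and in the order reactant end of the path, transition state, product end, the labelled atoms bear these IAO charges, at B3LYP-D3(BJ)/def2-SVP: C3 -0.10, 0.05, 0.21; C4 -0.38, -0.42, -0.42; C7 -0.25, -0.30, -0.42; C2 0.27, 0.29, 0.30; N8 -0.12, -0.25, -0.31.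

N8 is the central atom of the chain, drawn with a formal positive charge and two double bonds in the reactant and as a neutral imine nitrogen in the product; in the calculation, among the labelled atoms N8 has become more negative by 0.13 e on the way to the transition state, more than any other. C3 is the carbon drawn as the carbanion, with a methyl group and N8 as its neighbours, and it receives the migrating methyl; the largest shift toward positive charge among the labelled atoms on the way to the transition state is C3's: 0.15 e. About half of the shift in charge on the labelled atoms is done by the transition state.

Again reactant end, transition state, product end of the path: the Wiberg orders (IAO basis, at B3LYP-D3(BJ)/def2-SVP) of the bonds that change: C4-C3 0.00, 0.42, 1.02; C4-C7 1.03, 0.52, 0.01; C2-C7 0.99, 1.33, 1.73; C2-N8 1.61, 1.31, 1.10.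

Over the bonds that form or break (C4-C3 and C4-C7), and not over those that only change their order, the synchronicity at the transition state comes to 0.90; at 1 all of them would have gone through the same share of their change in bond order.

For the passage of the methyl carbon C4 from the methylene C7 to C3, the computed path has a barrier of 60.4 kcal/mol in electronic energy above the minimum at the reactant end of the path at ωB97M-V/def2-TZVP//B3LYP-D3(BJ)/def2-SVP in the gas phase.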